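What could the forecaster see, and what not? It had the two drawn structures, `C[C:2](N)([C:1]#N)[C-:4]=[NH2+:8]` and `C/C(N)=C(/N)C#N`, the list of bonds that change, the level and the medium. It had no length, no energy and no bond order from the calculation.

The drawing alone says this much. C2 is a carbon with four substituents: a methyl group, an amino group, the cyano group through C1, and C4. C4 carries a formal negative charge and is drawn with a double bond to N8, which carries the formal positive charge. In the product the cyano group stands on C4. C2-C1 breaks and C4-C1 forms. C4-C2 rises to a double bond, and C4-N8 drops to a single bond. C1, C2 and C4 are the reacting atoms, and at the transition state they form a ring of three atoms.

How high would the climb be? The forecaster reasoned that a species with separated formal charges should be high in energy and should have a strong drive to discharge them. It expected the product, with its amino groups and its cyano group on one double bond, to lie much lower. The forecaster judged the cyano group a good migrating group, since C1 could take up electron density from C4 in a bridged arrangement. It also expected the nitrogen lone pairs to ease the growth of the double bond. The forecaster concluded that the barrier should be low.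

Where would the saddle point lie? The forecaster argued that a strongly exothermic step should have an early transition state. It pictured C2-C1 as only moderately stretched, and it expected the C4-C1 contact to be still long.

Now the questions can be put to the calculation, one at a time. The geometry comes before any energy. How long is the breaking bond to begin with? The optimised structure has C2-C1 measuring 1.48 Å at the reactant end of the path. What has become of it at the saddle point? There the calculation finds C2-C1 measuring 1.64 Å at the transition state. On this bond, the forecast of 1.85 Å for C2-C1 was 0.21 Å too long. And the new bond? The same structure shows C4-C1 measuring 1.70 Å, against C4-C1 measuring 1.43 Å at the product end of the path. The blind forecast of 2.15 Å for C4-C1 at the transition state was 0.45 Å too long.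

Is this stationary point a saddle point of the migration at all? It has a single imaginary frequency of 506i cm-1, and of the stretching of the two forming and breaking bonds in the imaginary mode, C4-C1 makes up 72%. As for the course of the path, the path has a single stage.

An energy needs a convention before it means anything: barriers are counted from the minimum at the reactant end of the path; unless something else is named they are given in electronic energy, in the gas phase, at ωB97M-V/def2-TZVP//B3LYP-D3(BJ)/def2-SVP. The climb comes out as a barrier of 27.4 kcal/mol in electronic energy above the minimum at the reactant end of the path at ωB97M-V/def2-TZVP//B3LYP-D3(BJ)/def2-SVP in the gas phase. Set against that number, the blind forecast of 12.0 kcal/mol for the barrier in electronic energy above the minimum at the reactant end of the path at ωB97M-V/def2-TZVP//B3LYP-D3(BJ)/def2-SVP in the gas phase was 15.4 kcal/mol too low. The other end of the path gives a reaction energy in electronic energy between the minima at the two ends of the path at ωB97M-V/def2-TZVP//B3LYP-D3(BJ)/def2-SVP in the gas phase that comes to -40.6 kcal/mol.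

What remains to be known is how far the bonds have changed at the top, and that needs a definition too: the charges are IAO charges and the bond orders are of Wiberg's kind, in the IAO basis, at B3LYP-D3(BJ)/def2-SVP. By that count C4-C1 stands at 52% of its change in bond order at the transition state, and C2-C1 stands at 36% of its change in bond order. Over both bonds, the two forming and breaking bonds have made 44% of their change in bond order on average. On the position of the saddle point, the blind forecast that the transition state would be early does not hold: this is a central transition state.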